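Start with what you can read off the drawing: `C[C:9](=[O:7])[C:8](c1ccco1)=[C:6]=[O:2].C[CH:5]=[O:3]>>C[C:9]1=[C:8](c2ccco2)[C:6](=[O:2])[O:3][C@H:5](C)[O:7]1`. Which groups sit on the reacting atoms? C6 carries O2 and is bonded to C8. C9 carries O7 and a methyl group, and it is bonded to C8 as well. On the aldehyde, C5 carries O3, a hydrogen and a methyl group. Two bonds form, O7-C5 and C6-O3, and the product is drawn with a six-membered ring.

The drawing shows the 2-furyl member. The oxazol-2-yl member starts from `C[C:9](=[O:7])[C:8](=[C:6]=[O:2])c1ncco1` and the same aldehyde. So what has changed? Only the group on C8. That atom stands on neither new bond, but it is the neighbour of C6 and of C9.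

What would you expect from the structures alone? The forecaster reasoned that the barrier should depend mostly on how electrophilic C6 is. It expected the 2-furyl ring to donate density through C8 and to soften C6. It expected the oxazol-2-yl ring to withdraw density from C8 and to make C6 more electrophilic. The forecaster concluded that the oxazol-2-yl member would have the lower barrier, and it guessed a size for the gap.

The level is ωB97M-V/def2-TZVP//B3LYP-D3(BJ)/def2-SVP in the gas phase and the energies are given in electronic energy, unless something else is named; a barrier is counted from the separated molecules. On the direction of the effect, the blind forecast that the oxazol-2-yl member would have the lower barrier does not hold: the barrier in electronic energy above the separated molecules at ωB97M-V/def2-TZVP//B3LYP-D3(BJ)/def2-SVP in the gas phase for the oxazol-2-yl member, 5.8 kcal/mol, is higher than that for the 2-furyl member, 4.4 kcal/mol. The blind forecast of 1.5 kcal/mol for the gap by which the oxazol-2-yl member would lie below the other, both barriers taken in electronic energy above the separated molecules at ωB97M-V/def2-TZVP//B3LYP-D3(BJ)/def2-SVP in the gas phase, came out 2.9 kcal/mol too large. For this pair, the barrier in electronic energy above the separated molecules at ωB97M-V/def2-TZVP//B3LYP-D3(BJ)/def2-SVP in the gas phase of the oxazol-2-yl member lies 1.4 kcal/mol above that of the 2-furyl member.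

Now, what do the transition states look like? The group stands on C8, and C8 is bonded to C6, one end of the new bond C6-O3. Bond orders are Wiberg bond orders in the IAO basis, at B3LYP-D3(BJ)/def2-SVP. For the two new bonds, the two members are about the same in the C6-O3 distance, the share of its change in bond order that O7-C5 has made and the share of its change in bond order that C6-O3 has made, all at the transition state.

How do the two distances compare inside each structure? C6-O3 at the transition state of the 2-furyl member, 2.07 Å, is shorter than O7-C5, 2.23 Å. In the other structure, O7-C5 at the transition state of the oxazol-2-yl member, 2.26 Å, is longer than C6-O3, 2.06 Å. And where on the path do these saddle points stand? The transition state is early in both members.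

Where does the step end? The reaction energy in electronic energy between the separate, relaxed molecules of the two sides at ωB97M-V/def2-TZVP//B3LYP-D3(BJ)/def2-SVP in the gas phase for the 2-furyl member, -34.8 kcal/mol, is lower than that for the oxazol-2-yl member, -32.5 kcal/mol.

One more look at the two barriers: the barrier in electronic energy above the separated molecules at B3LYP-D3(BJ)/def2-SVP in the gas phase for the 2-furyl member, 0.8 kcal/mol, and that for the oxazol-2-yl member, 1.0 kcal/mol, are about the same.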